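`N#C[C:2]([CH2:9][O:3][CH:7]=[CH2:4])=[CH2:8]>>N#C[C:2](=[CH2:9])[CH2:8][CH2:4][CH:7]=[O:3]`

`CO[C:2]([CH2:9][O:3][CH:7]=[CH2:4])=[CH2:8]>>CO[C:2](=[CH2:9])[CH2:8][CH2:4][CH:7]=[O:3]`

Read from left to right, both reactions drawn here are of one class: each is a Claisen-type [3,3]-sigmatropic rearrangement of an allyl vinyl or allyl aryl ether, sulfide or amine.

Same in both: the six-atom chain C8, C2, C9, O3, C7, C4. The cyano member and the methoxy member each start as an ether, with O3 linking a vinyl unit, C7 double-bonded to C4, to an allyl unit, C9 attached to C2 and C2 double-bonded to C8. In both, C4-C8 forms and O3-C9 breaks. As drawn, C4-C7 and C2-C8 each drop to a single bond, while C7-O3 and C9-C2 each rise to a double bond. The one change is the group on C2: a cyano group in the cyano member, a methoxy group in the methoxy member. C2 is in neither the forming nor the breaking bond; the group sits next to both C8 and C9. Each product is an aldehyde, with C4 and C8 linking its carbonyl carbon C7 to C2. C9 is now a terminal methylene. The cyano member gives an unsaturated nitrile, the methoxy member an enol ether.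

Electronic energy and the gas phase apply to every barrier here; no lower barrier is named where the two lie within 1.0 kcal/mol; both levels use one set of geometries, optimised at B3LYP-D3(BJ)/def2-SVP; for either member a barrier is the height above the reactant at its lowest located minimum.

At B3LYP/def2-SVP the calculation gives 29.8 kcal/mol for the cyano member and 35.1 kcal/mol for the methoxy member, a gap of 5.3 kcal/mol with the cyano member as the lower.

The barriers at B3LYP-D3(BJ)/def2-SVP are 27.0 kcal/mol for the cyano member and 31.8 kcal/mol for the methoxy member; the gap is 4.8 kcal/mol, and the lower barrier is the cyano member's.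

From B3LYP/def2-SVP to B3LYP-D3(BJ)/def2-SVP the cyano member's barrier moves by -2.8 kcal/mol and the methoxy member's by -3.3 kcal/mol; the gap between the two, counted as the methoxy member's barrier less the cyano member's, changes from +5.3 kcal/mol to +4.8 kcal/mol, by 0.5 kcal/mol.

Among 1,500 counted pairs that 1,538 reactions of the class form, barriers move by 3.3 kcal/mol in the median, gaps by 0.5 kcal/mol, each taken without its sign; in eight of ten pairs the gap moves by 1.0 kcal/mol at most; counted over the 877 pairs whose gap is called at B3LYP/def2-SVP: the same order at B3LYP-D3(BJ)/def2-SVP in 732, the other order in none, too close to call in 145; the count takes in this pair too.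

For a further pair of this class, take the gap at B3LYP/def2-SVP as the estimate of the gap at B3LYP-D3(BJ)/def2-SVP, usually to within 1.0 kcal/mol; a single barrier is another matter: its median move, 3.3 kcal/mol, is at least twice the gap's, 0.5 kcal/mol; what is counted is what the change of level does to a pair's gap, not the error of either level.

The gap of this pair moves by 0.5 kcal/mol, which lies within the 1.0 kcal/mol that covers eight cases of ten; and the order stands: the lower barrier is the cyano member's at B3LYP/def2-SVP and at B3LYP-D3(BJ)/def2-SVP.

How often such an estimate holds was counted on some computed cases of the class; for further cases it may hold less often.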